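The question is which bonds change in `[CH:3]#[N+:1][CH2-:7].CC(C)C(=O)[CH:6]=[CH2:2]>>CC(C)C(=O)[C@@H:6]1[CH2:7][N:1]=[CH:3][CH2:2]1` and how high the barrier of this step stands.

Two bonds have to be made, C3-C2 and C7-C6, and none has to be broken outright. What gives way is bond order: C2-C6 drops to a single bond, and the triple bond at N1 is drawn as a double bond in the product.

The partners can be read atom by atom. `[CH:3]#[N+:1][CH2-:7]` is a chain of three heavy atoms: C3 is the terminal carbon of the triple bond and bears one hydrogen, N1 stands in the middle with a formal positive charge, and C7 is a methylene end with a formal negative charge. `CC(C)C(=O)[CH:6]=[CH2:2]` offers two alkene carbons: C2 is the terminal methylene, and C6 bears one hydrogen and the ketone group, whose other substituent is an isopropyl group.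

The two ends of the chain, C3 and C7, meet the two ends of the alkene: C3 bonds to C2, and C7 bonds to C6. Every hydrogen stays on the atom that holds it as drawn: C3 and C6 keep one each, C2 and C7 keep two each. The ketone group and the isopropyl group carry no label and change no bond.

In the product `CC(C)C(=O)[C@@H:6]1[CH2:7][N:1]=[CH:3][CH2:2]1` the ring runs C6, C7, N1, C3, C2 and back to C6, which makes five ring atoms. C7 is now a ring methylene between N1 and C6, and C2 is a ring methylene between C3 and C6. N1 and C3 are joined by the one double bond of the ring, C6 is a stereocentre that holds the ketone group, and the product bears no formal charge.

The transition state of this step has the ketone's carbonyl group s-cis to the reacting double bond beside it. Its height is the remaining part of the question.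

Energies are electronic, at B3LYP-D3(BJ)/def2-SVP; the barrier is counted from the complex of the two partners; each number in a solvent rests on single points at the gas-phase geometries and is set against the gas phase; 0.5 kcal/mol or less counts as about the same.

For this step the calculation finds a barrier of 2.0 kcal/mol in the gas phase.

In the conductor-like model acetonitrile lowers the barrier by 0.6 kcal/mol and toluene lowers it by 0.3 kcal/mol: the second counts as about the same as in the gas phase.

In SMD acetonitrile lowers the barrier by 0.2 kcal/mol and toluene lowers it by 0.2 kcal/mol: both count as about the same as in the gas phase.

Which of the two continuum models is used, the conductor-like one or SMD, moves the barrier by no more than 0.5 kcal/mol for either solvent.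

The charges are IAO charges.

The labelled atoms are, as drawn, C3, N1 and C7 of `[CH:3]#[N+:1][CH2-:7]` and C2 and C6 of `[CH2:2]=[CH:6]C(=O)C(C)C`; at them C3-C2 and C7-C6 form, C2-C6 drops to a single bond, and the triple bond at N1 becomes a double bond.

Signs aside, the labelled atoms bear about as much charge at the transition state as at the reactant end of the path.

Of every 100 steps computed alike whose labelled atoms bear about as much charge, signs aside, at the transition state, acetonitrile in the conductor-like model lowers the barrier in 55, leaves it about the same in 33 and raises it in 12: this step is one of the 55 with the lower barrier; in SMD acetonitrile leaves this step's barrier about the same.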